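Notes to self on the rearrangement `Clc1ccccc1/[CH:4]=[CH:1]\[CH2:9][O:3][CH:6]=[CH2:8]>>Clc1ccccc1[C@H:4]([CH2:8][CH:6]=[O:3])[CH:1]=[CH2:9]`. Reading the reactant `Clc1ccccc1/[CH:4]=[CH:1]\[CH2:9][O:3][CH:6]=[CH2:8]` as drawn: C4 carries the chlorophenyl ring and is double-bonded to C1. C1 is attached to the methylene C9, and C9 hangs on the ether oxygen O3. On the other side of O3 sits a vinyl group, C6 double-bonded to the terminal methylene C8. That makes a chain of six atoms running C4, C1, C9, O3, C6, C8, with a double bond at each end.

In the product `Clc1ccccc1[C@H:4]([CH2:8][CH:6]=[O:3])[CH:1]=[CH2:9]` the ends of that chain are joined. C8-C4 forms. O3-C9 breaks. C6-O3 rises to a double bond, giving the aldehyde, and C9-C1 rises to a double bond, giving the new vinyl group. C8-C6 drops to a single bond and C1-C4 drops to a single bond. C4 ends up as a stereocentre bearing the aryl ring, the vinyl group and the chain to the aldehyde.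

At the saddle point the reacting atoms form a ring of six atoms, in the boat shape. The geometries come from B3LYP-D3(BJ)/def2-SVP in the gas phase; the other levels are single points on those optimised structures.

Open questions: how high is the barrier, and by how much does the number differ between levels?

Convention before any energy: what follows is electronic energy at B3LYP-D3(BJ)/def2-SVP in the gas phase wherever nothing else is named, with each barrier counted from the reactant at its lowest located minimum.

Shifts come before the barriers, starting with the same basis set. Set against B3LYP-D3(BJ)/def2-SVP, B3LYP/def2-SVP//B3LYP-D3(BJ)/def2-SVP raises the barrier, counted from the reactant at its lowest located minimum, by 4.2 kcal/mol, both in electronic energy in the gas phase. Next the levels with the other basis set. Set against B3LYP-D3(BJ)/def2-SVP, PBE0-D3(BJ)/def2-TZVP//B3LYP-D3(BJ)/def2-SVP raises the barrier, counted from the reactant at its lowest located minimum, by 2.8 kcal/mol, both in electronic energy in the gas phase. Set against B3LYP-D3(BJ)/def2-SVP, ωB97X-D/def2-TZVP//B3LYP-D3(BJ)/def2-SVP raises the barrier, counted from the reactant at its lowest located minimum, by 7.4 kcal/mol, both in electronic energy in the gas phase. Set against B3LYP-D3(BJ)/def2-SVP, ωB97M-V/def2-TZVP//B3LYP-D3(BJ)/def2-SVP raises the barrier, counted from the reactant at its lowest located minimum, by 7.8 kcal/mol, both in electronic energy in the gas phase.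

Now the barriers themselves: with the saddle point and the minima on both sides kept as optimised at B3LYP-D3(BJ)/def2-SVP, the barrier in electronic energy above the reactant at its lowest located minimum in the gas phase comes to 33.1 kcal/mol at B3LYP-D3(BJ)/def2-SVP, 37.2 kcal/mol at B3LYP/def2-SVP, 35.8 kcal/mol at PBE0-D3(BJ)/def2-TZVP, 40.8 kcal/mol at ωB97M-V/def2-TZVP and 40.5 kcal/mol at ωB97X-D/def2-TZVP.

What about the reaction energy of this step? The geometry's own level has a -13.6 kcal/mol reaction energy in electronic energy between the separate, relaxed molecules of the two sides at B3LYP-D3(BJ)/def2-SVP in the gas phase. The single points then yield a -11.3 kcal/mol reaction energy in electronic energy between the separate, relaxed molecules of the two sides at B3LYP/def2-SVP//B3LYP-D3(BJ)/def2-SVP in the gas phase. After that comes a -14.6 kcal/mol reaction energy in electronic energy between the separate, relaxed molecules of the two sides at PBE0-D3(BJ)/def2-TZVP//B3LYP-D3(BJ)/def2-SVP in the gas phase. For the remaining pair I get a -15.6 kcal/mol reaction energy in electronic energy between the separate, relaxed molecules of the two sides at ωB97X-D/def2-TZVP//B3LYP-D3(BJ)/def2-SVP in the gas phase and a -15.6 kcal/mol reaction energy in electronic energy between the separate, relaxed molecules of the two sides at ωB97M-V/def2-TZVP//B3LYP-D3(BJ)/def2-SVP in the gas phase.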